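Start with what the forecaster could see, and what not. It had the structures, the list of bonds that change, the level and the medium. It had no number from the calculation. You get the same view now, so look at the reaction as drawn: `FC(F)(F)c1cccc([C:8]2=[CH:5][CH2:9]O[CH2:3]2)c1>>FC(F)(F)c1cccc(-[c:8]2[cH:5][cH:9]o[cH:3]2)c1.[H][H]`.

As drawn, from left to right, this step is a loss of dihydrogen from a five-membered ring (a 1,4-elimination across the ring).

What can you read off the left-hand side? The ring has five atoms, one of them oxygen. C8 carries the aryl group with its trifluoromethyl substituent and is double-bonded to C5. C3 and C9 flank the oxygen, and each carries one of the leaving hydrogens: H3 on C3, H9 on C9. What has to change? The C3-H3 and H9-C9 bonds break, and H9-H3 forms. C9-C5 and C8-C3 each rise to a double bond, while C5-C8 drops to a single bond.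

So what did the forecaster make of this? The forecaster reasoned that the barrier would come from two strong carbon-hydrogen bonds breaking while the new bond between the hydrogens was only partly formed. The aryl group should stay remote from the breaking bonds, and its trifluoromethyl substituent should barely touch a neutral, nonpolar saddle point. The forecaster concluded that the barrier should be close to that of the parent ring. Both carbon-hydrogen bonds should be clearly stretched at the saddle point, and the contact between the hydrogens should still be noticeably longer than in free dihydrogen. The forecaster also concluded that the transition state would resemble neither reactant nor product, since the reorganisation of the bonds should be synchronous.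

Now turn to the calculation, and take the energy to begin with. What follows is electronic energy at ωB97M-V/def2-TZVP on geometries from B3LYP-D3(BJ)/def2-SVP in the gas phase wherever nothing else is named, with each barrier counted from the minimum at the reactant end of the path. The two ends of the path are separated by a 13.7 kcal/mol reaction energy in electronic energy between the minima at the two ends of the path at ωB97M-V/def2-TZVP//B3LYP-D3(BJ)/def2-SVP in the gas phase. And how high is the climb? The calculation arrives at a barrier of 54.0 kcal/mol in electronic energy above the minimum at the reactant end of the path at ωB97M-V/def2-TZVP//B3LYP-D3(BJ)/def2-SVP in the gas phase. The blind forecast of 47.0 kcal/mol for the barrier in electronic energy above the minimum at the reactant end of the path at ωB97M-V/def2-TZVP//B3LYP-D3(BJ)/def2-SVP in the gas phase was 7.0 kcal/mol too low.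

Next comes the geometry, with the bond from C3 to H3 as your starting point. The optimised ring has a C3-H3 distance of 1.11 Å at the reactant end of the path. Set beside it is a C3-H3 distance of 1.50 Å at the transition state. The forecast of 1.48 Å for C3-H3 was 0.02 Å too short, which counts as a hit. On the other side of the oxygen you find an H9-C9 distance of 1.11 Å at the reactant end of the path and an H9-C9 distance of 1.52 Å at the transition state. H9-C9 at the transition state, 1.52 Å, and C3-H3, 1.50 Å, are about the same.

And the bond between the hydrogens? The optimised structure has an H9-H3 distance of 1.06 Å at the transition state. The forecast of 1.00 Å for H9-H3 was 0.06 Å too short, which counts as a hit. In the departing molecule you then find an H9-H3 distance of 0.76 Å at the product end of the path.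

What does the motion across the barrier look like? The calculation finds a single imaginary frequency of 1589i cm-1. Of the stretching of the three forming and breaking bonds in the imaginary mode, H9-H3 makes up 52%, and of the stretching of the three forming and breaking bonds in the imaginary mode, H9-C9 makes up 24%.

Now ask how far each bond has come. By bond order is meant the Wiberg bond order in the IAO basis, by charge the IAO charge, at B3LYP-D3(BJ)/def2-SVP. The leaving hydrogens begin with 0.13 e on H9 at the reactant end of the path and 0.12 e on H3. Next to these stand 0.00 e on H9 at the transition state and 0.01 e on H3. In the ring you find a C9-C5 bond order of 1.26, a C8-C3 bond order of 1.20 and a C5-C8 bond order of 1.55. H9-C9 has made 51% of its change in bond order, and C3-H3 has made 50% of its change in bond order. At the transition state, H9-C9 and C3-H3 are about equally far along. H9-H3 has made 42% of its change in bond order at the transition state. The three forming and breaking bonds have made 48% of their change in bond order on average. The path runs in one stage, and along the path H9-C9 and C3-H3 change together.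

So where on the path does the top of the climb lie? The blind forecast that the transition state would be central holds: the saddle point is central.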